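`CC(=O)[C@@]1(C)C[C@H:8]2[CH:7]=[N:4][C@:9]1(C)[N:2]=[N:6]2`

Two bonds have to break, C9-N2 and N6-C8, and the drawn structures show none forming. The reactant `CC(=O)[C@@]1(C)C[C@H:8]2[CH:7]=[N:4][C@:9]1(C)[N:2]=[N:6]2` carries a bridge of two nitrogens across its ring, and that bridge leaves as dinitrogen. A six-membered ring stays behind. N2-N6 goes from the double bond of the bridge to a triple bond. In the ring, C9-N4 rises to a double bond, C8-C7 rises to a double bond, and C7-N4 drops to a single bond.

What has to be known before any energy can be weighed? The level at which the structures were found, for one: the saddle point and the minima on both sides were optimised at B3LYP-D3(BJ)/def2-SVP, and each further level below is a single point on those structures. And the convention of the numbers: barriers are counted from the reactant at its lowest located minimum; unless something else is named they are given in electronic energy, in the gas phase, at B3LYP-D3(BJ)/def2-SVP.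

How high, then, is the step? For the loss of dinitrogen the calculation gives a 6.9 kcal/mol barrier in electronic energy above the reactant at its lowest located minimum at B3LYP-D3(BJ)/def2-SVP in the gas phase. And what separates the two sides? The answer is a -32.3 kcal/mol reaction energy in electronic energy between the separate, relaxed molecules of the two sides at B3LYP-D3(BJ)/def2-SVP in the gas phase.

Does a barrier at one level say what it will be at another? The sceptic asks one level at a time. The first of them yields a 6.8 kcal/mol barrier in electronic energy above the reactant at its lowest located minimum at B3LYP/def2-SVP//B3LYP-D3(BJ)/def2-SVP in the gas phase. For the whole step there is a -37.9 kcal/mol reaction energy in electronic energy between the separate, relaxed molecules of the two sides at B3LYP/def2-SVP//B3LYP-D3(BJ)/def2-SVP in the gas phase. Set against the starting level, going from B3LYP-D3(BJ)/def2-SVP to B3LYP/def2-SVP//B3LYP-D3(BJ)/def2-SVP, in electronic energy in the gas phase, moves the barrier, counted from the reactant at its lowest located minimum, by 0.0 kcal/mol, which counts as about the same.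

The next question goes to another basis set. Here the computed figure is a 6.3 kcal/mol barrier in electronic energy above the reactant at its lowest located minimum at B3LYP/6-31G(d)//B3LYP-D3(BJ)/def2-SVP in the gas phase. The two sides are separated by a -36.4 kcal/mol reaction energy in electronic energy between the separate, relaxed molecules of the two sides at B3LYP/6-31G(d)//B3LYP-D3(BJ)/def2-SVP in the gas phase. As a shift, going from B3LYP-D3(BJ)/def2-SVP to B3LYP/6-31G(d)//B3LYP-D3(BJ)/def2-SVP, in electronic energy in the gas phase, moves the barrier, counted from the reactant at its lowest located minimum, by 0.6 kcal/mol, which counts as about the same.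

Two levels remain. What does PBE0-D3(BJ)/def2-TZVP make of the saddle point? It comes out with a 9.0 kcal/mol barrier in electronic energy above the reactant at its lowest located minimum at PBE0-D3(BJ)/def2-TZVP//B3LYP-D3(BJ)/def2-SVP in the gas phase. Across the step it has a -28.8 kcal/mol reaction energy in electronic energy between the separate, relaxed molecules of the two sides at PBE0-D3(BJ)/def2-TZVP//B3LYP-D3(BJ)/def2-SVP in the gas phase. The shift is plain: going from B3LYP-D3(BJ)/def2-SVP to PBE0-D3(BJ)/def2-TZVP//B3LYP-D3(BJ)/def2-SVP, in electronic energy in the gas phase, raises the barrier, counted from the reactant at its lowest located minimum, by 2.1 kcal/mol.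

And the last level, ωB97X-D/def2-TZVP? Its answer is a 10.2 kcal/mol barrier in electronic energy above the reactant at its lowest located minimum at ωB97X-D/def2-TZVP//B3LYP-D3(BJ)/def2-SVP in the gas phase. For the two sides it yields a -36.5 kcal/mol reaction energy in electronic energy between the separate, relaxed molecules of the two sides at ωB97X-D/def2-TZVP//B3LYP-D3(BJ)/def2-SVP in the gas phase. Finally, going from B3LYP-D3(BJ)/def2-SVP to ωB97X-D/def2-TZVP//B3LYP-D3(BJ)/def2-SVP, in electronic energy in the gas phase, raises the barrier, counted from the reactant at its lowest located minimum, by 3.3 kcal/mol.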